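Take the bonds that have to change in `COc1ccccc1[B@@H-:4](C)[N+:6](C)=[CH2:8]>>COc1ccccc1[B:4](C)[N:6](C)[CH3:8]`: H4-C8 forms and B4-H4 breaks. What else can you read off the drawing? B4 holds a methyl group and a benzene ring with a methoxy group beside the point of attachment. B4 carries a formal negative charge and N6 a formal positive one, and on the right both charges are gone. C8-N6 drops to a single bond, and C8 ends up as a methyl group on N6. The step drawn here, read from left to right, is a hydride shift from boron to carbon in the Lewis adduct of a borane and an imine. The step starts from the Lewis adduct of the borane and the imine, and the B-N bond stays; the saddle point and the path are computed here for that adduct alone, in the gas phase.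

The saddle point and the minima on both sides were optimised at B3LYP-D3(BJ)/def2-SVP, and every other level you meet here is a single point on those geometries. So what is open? How high is the barrier, what is the reaction energy, and how far do these numbers differ from level to level?

To begin, the level is B3LYP-D3(BJ)/def2-SVP in the gas phase, the energies are given in electronic energy and a barrier is counted from the reactant at its lowest located minimum, unless something else is named. The calculation gives a 29.6 kcal/mol barrier at B3LYP-D3(BJ)/def2-SVP in the gas phase, in electronic energy, above the reactant at its lowest located minimum. For the whole step you then have a reaction energy of -32.6 kcal/mol at B3LYP-D3(BJ)/def2-SVP in the gas phase, in electronic energy, between the reactant and the product, each at its lowest located minimum.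

What does the dispersion term contribute? Strip it away and you have a 30.1 kcal/mol barrier at B3LYP/def2-SVP//B3LYP-D3(BJ)/def2-SVP in the gas phase, in electronic energy, above the reactant at its lowest located minimum. At B3LYP-D3(BJ)/def2-SVP, in electronic energy, the D3(BJ) dispersion term moves the barrier, counted from the reactant at its lowest located minimum, by 0.5 kcal/mol: the two values count as about the same. The whole step now comes to a reaction energy of -33.9 kcal/mol at B3LYP/def2-SVP//B3LYP-D3(BJ)/def2-SVP in the gas phase, in electronic energy, between the reactant and the product, each at its lowest located minimum.

Now change the basis set and keep the dispersion term. What do you get? You get a 29.4 kcal/mol barrier at B3LYP-D3(BJ)/6-31G(d)//B3LYP-D3(BJ)/def2-SVP in the gas phase, in electronic energy, above the reactant at its lowest located minimum, and beside it a reaction energy of -31.6 kcal/mol at B3LYP-D3(BJ)/6-31G(d)//B3LYP-D3(BJ)/def2-SVP in the gas phase, in electronic energy, between the reactant and the product, each at its lowest located minimum. With B3LYP-D3(BJ)/def2-SVP as the reference, B3LYP-D3(BJ)/6-31G(d)//B3LYP-D3(BJ)/def2-SVP moves the barrier, counted from the reactant at its lowest located minimum, by no more than 0.2 kcal/mol, in electronic energy in the gas phase: the two values count as about the same.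

Next, change the functional and the basis set at once. You find a 29.3 kcal/mol barrier at M06-2X/6-311+G(d,p)//B3LYP-D3(BJ)/def2-SVP in the gas phase, in electronic energy, above the reactant at its lowest located minimum, alongside a reaction energy of -31.6 kcal/mol at M06-2X/6-311+G(d,p)//B3LYP-D3(BJ)/def2-SVP in the gas phase, in electronic energy, between the reactant and the product, each at its lowest located minimum. With B3LYP-D3(BJ)/def2-SVP as the reference, M06-2X/6-311+G(d,p)//B3LYP-D3(BJ)/def2-SVP moves the barrier, counted from the reactant at its lowest located minimum, by no more than 0.3 kcal/mol, in electronic energy in the gas phase: the two values count as about the same.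

What about a level that keeps the basis set of the geometry's own level and changes only the functional? Here you have a 29.5 kcal/mol barrier at ωB97X-D/def2-SVP//B3LYP-D3(BJ)/def2-SVP in the gas phase, in electronic energy, above the reactant at its lowest located minimum, together with a reaction energy of -34.5 kcal/mol at ωB97X-D/def2-SVP//B3LYP-D3(BJ)/def2-SVP in the gas phase, in electronic energy, between the reactant and the product, each at its lowest located minimum. With B3LYP-D3(BJ)/def2-SVP as the reference, ωB97X-D/def2-SVP//B3LYP-D3(BJ)/def2-SVP moves the barrier, counted from the reactant at its lowest located minimum, by no more than 0.1 kcal/mol, in electronic energy in the gas phase: the two values count as about the same.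

One level remains. It brings a 28.8 kcal/mol barrier at ωB97M-V/def2-TZVP//B3LYP-D3(BJ)/def2-SVP in the gas phase, in electronic energy, above the reactant at its lowest located minimum, and with it a reaction energy of -31.7 kcal/mol at ωB97M-V/def2-TZVP//B3LYP-D3(BJ)/def2-SVP in the gas phase, in electronic energy, between the reactant and the product, each at its lowest located minimum. With B3LYP-D3(BJ)/def2-SVP as the reference, ωB97M-V/def2-TZVP//B3LYP-D3(BJ)/def2-SVP moves the barrier, counted from the reactant at its lowest located minimum, by no more than 0.8 kcal/mol, in electronic energy in the gas phase: the two values count as about the same.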